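Which bonds change in the step `[H]/N=[C:8](/C)[CH2:6][C@@H:2](N)[OH:5]>>N[CH:2]=[CH2:6].[H]/N=[C:8](/C)[OH:5]`, and what does the calculation give for its barrier? In this step, as in every member of its class, a carbon-oxygen bond forms, a carbon-carbon bond breaks, a carbon-oxygen bond breaks and a carbon-carbon single bond becomes a double bond; the members are steps that start from one molecule, all from two public data sets and recomputed here. For the class it counts which bonds change and which of them share an atom, nothing else in the molecule; no member has more than 10 non-hydrogen atoms.

C8-O5 forms, while C6-C8 breaks, C2-O5 breaks and C2-C6 rises to a double bond. The reactant is one open-chain molecule, neutral as drawn, with a backbone of four carbon atoms. C2 is a stereocentre that carries one hydrogen, an amino group and the hydroxyl oxygen O5, and it is joined to C6. C6 is a methylene carbon with two hydrogens, and it is also joined to C8. C8 is the imine carbon: it carries a methyl group and a double bond to a nitrogen that bears one hydrogen. O5 and C8 are separated in the chain by C2 and C6. At the saddle point the reacting atoms C2, C6, C8 and O5 form a ring of four atoms. Two neutral molecules result. In one, aminoethene, the new double bond joins C2, which bears the amino group, to C6, which bears two hydrogens. In the other, C8 bears O5 as a hydroxyl group in place of C6.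

In this class one molecule passes through the saddle point; its barriers here are measured from the minimum at the reactant end of the path, at B3LYP-D3(BJ)/def2-SVP, gas phase, on that level's own geometries and harmonic frequencies. The zero-point energy is the vibrational energy left at absolute zero; the saddle point's share less the starting point's is added to the electronic barrier. The electronic barrier of this step, 61.1 kcal/mol, becomes 58.3 kcal/mol with zero-point energy: the correction amounts to -2.8 kcal/mol. Counted over 325 of the class's steps, the correction has a median of -3.1 kcal/mol; the middle four fifths reach from -4.3 kcal/mol to -2.0 kcal/mol; the step told here lies inside that range. The rule to carry over: electronic barrier less 3.1 kcal/mol gives the barrier with zero-point energy, within 1.2 kcal/mol for at least four in five counted steps. Applied here the rule yields 58.0 kcal/mol, the calculation 58.3 kcal/mol; that leaves 0.3 kcal/mol, which is inside the margin.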